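`Fc1ccc(-c2cc[n:1]cc2)cc1.[CH2:9]1[O:5][O:6]1`

Which of the bonds N1-O5, O5-O6 and O5-C9 are made and which are broken in `Fc1ccc(-c2cc[n:1]cc2)cc1.[CH2:9]1[O:5][O:6]1>>Fc1ccc(-c2cc[n+:1]([O-:5])cc2)cc1.[CH2:9]=[O:6]`, and how high is the barrier of that step?

As drawn, from left to right, this step is an oxidation of a pyridine at nitrogen to its N-oxide by a dioxirane.

The pyridine is a six-membered ring of five carbons and the nitrogen N1. N1 is bonded to two ring carbons, each of which bears a hydrogen, and it has no formal charge. The ring carbon opposite N1 bears a phenyl ring, and the phenyl carbon opposite that link bears fluorine. The dioxirane is a three-membered ring of C9, O5 and O6, with single bonds along all three sides. C9 is a methylene carbon with two hydrogens, and neither oxygen has a formal charge.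

N1-O5 forms, and it is the one bond of the step that is new between the two molecules. O5-O6 breaks. O5-C9 breaks, which opens the three-membered ring. O6-C9 rises to a double bond. What is new on the pyridine side is the oxygen O5 on N1: N1 now bears a formal positive charge and O5, bonded to N1 alone, a formal negative charge, which leaves the N-oxide neutral overall. The other product, `[CH2:9]=[O:6]`, is formaldehyde, with C9 as its carbon and O6 as its oxygen, and neither atom has a formal charge.

In the steps of this class two molecules meet at the saddle point; either barrier is a height above the separated molecules; energies, harmonic frequencies and geometries are from B3LYP-D3(BJ)/def2-SVP, each gas ideal, 1 atm, 298.15 K. A Gibbs free energy of activation adds to the electronic barrier the changes in zero-point energy, thermal enthalpy and, times minus the temperature, entropy. This step shows 9.8 kcal/mol as electronic barrier and 19.7 kcal/mol in free energy, hence a correction of +9.9 kcal/mol. By itself the entropy term is +10.0 kcal/mol: two molecules that moved freely are one unit at the saddle point, and that motion is now vibration. The class is counted over 33 steps: their median correction is +11.9 kcal/mol, and four in five of them fall between +9.9 kcal/mol and +12.5 kcal/mol; the step told here lies at the lower end of that range. On a further step of the class add 11.9 kcal/mol to the electronic barrier and keep a margin of 2.0 kcal/mol: that held in at least four of five counted steps. Tried on this step: 9.8 kcal/mol and 11.9 kcal/mol add up to 21.7 kcal/mol; the calculation gives 19.7 kcal/mol: 2.0 kcal/mol off, inside the margin.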